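`O=[c:7]1[o:4][c:5](-c2ccc(-c3cc(F)cc(F)c3)o2)[n:9][s:8]1`

Both substrates carry a furan ring on C5, and C7 carries its carbonyl oxygen. The two starting materials, `O=c1oc(-c2ccc(-c3cc(F)cc(F)c3)o2)ns1` and `O=C(c1ccc(-c2nsc(=O)o2)o1)C(F)(F)F`, each hold a ring of five atoms: one sulfur, one nitrogen, one oxygen and two carbons. They differ in one group only, on the furan carbon that stands across the ring oxygen from the point of attachment. The first has a 3,5-difluorophenyl group there, the second a trifluoroacetyl group. Neither group stands on a reacting atom or next to one. As drawn, `O=[c:7]1[o:4][c:5](-c2ccc(-c3cc(F)cc(F)c3)o2)[n:9][s:8]1>>O=[C:7]=[O:4].Fc1cc(F)cc(-c2ccc([C:5]#[N+:9][S-:8])o2)c1` and `O=C(c1ccc(-[c:5]2[n:9][s:8][c:7](=O)[o:4]2)o1)C(F)(F)F>>O=C(c1ccc([C:5]#[N+:9][S-:8])o1)C(F)(F)F.O=[C:7]=[O:4]` each break two bonds, C5-O4 and S8-C7. C7 and O4 leave as carbon dioxide, while C5, N9 and S8 stay on the furan as a chain drawn with charges on N9 and S8.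

The forecaster reasoned that any difference must reach C5 by conjugation through the furan ring. It pictured the furan oxygen feeding electron density into C5 at the transition state. The trifluoroacetyl group should draw on that same density and should raise the barrier slightly. The 3,5-difluorophenyl group was expected to extend the conjugated system in reactant and transition state alike, with no strong bias. The forecaster thought that the distance of either group from the reacting atoms should limit the effect. The forecaster expected the 3,5-difluorophenyl member to have the lower barrier, and it guessed a figure for the gap between the two.

Energies are given in electronic energy at ωB97M-V/def2-TZVP//B3LYP-D3(BJ)/def2-SVP in the gas phase, unless something else is named, and a barrier is counted from the reactant at its lowest located minimum. Concerning the order of the two members, the blind forecast that the 3,5-difluorophenyl member would have the lower barrier holds: the barrier in electronic energy above the reactant at its lowest located minimum at ωB97M-V/def2-TZVP//B3LYP-D3(BJ)/def2-SVP in the gas phase for the 3,5-difluorophenyl member, 43.9 kcal/mol, is lower than that for the trifluoroacetyl member, 45.3 kcal/mol. The blind forecast of 1.5 kcal/mol for the gap by which the 3,5-difluorophenyl member would lie below the other, both barriers taken in electronic energy above the reactant at its lowest located minimum at ωB97M-V/def2-TZVP//B3LYP-D3(BJ)/def2-SVP in the gas phase, came out 0.1 kcal/mol too large, which counts as a hit. In the calculation, the barrier in electronic energy above the reactant at its lowest located minimum at ωB97M-V/def2-TZVP//B3LYP-D3(BJ)/def2-SVP in the gas phase of the trifluoroacetyl member lies 1.4 kcal/mol above that of the 3,5-difluorophenyl member.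

What, then, do the two saddle points look like? By bond order is meant the Wiberg bond order in the IAO basis, at B3LYP-D3(BJ)/def2-SVP. The furan that bears the changed group stands on C5. The bond to ask about next is C5-O4, and then S8-C7. The 3,5-difluorophenyl member shows C5-O4 at 2.02 Å and S8-C7 at 2.23 Å at the transition state of the 3,5-difluorophenyl member, and the trifluoroacetyl member shows C5-O4 at 2.00 Å and S8-C7 at 2.26 Å at the transition state of the trifluoroacetyl member. C5-O4 is further along than S8-C7 at the transition state of the 3,5-difluorophenyl member, and at the transition state of the trifluoroacetyl member, S8-C7 is less advanced than C5-O4. Set side by side, the two members are about the same in the C5-O4 distance, the mean share of their change in bond order that the two breaking bonds have made and the synchronicity, all at the transition state. On the position along the path, the transition state is late in both members.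

Where the step ends, the reaction energy in electronic energy between the separate, relaxed molecules of the two sides at ωB97M-V/def2-TZVP//B3LYP-D3(BJ)/def2-SVP in the gas phase for the 3,5-difluorophenyl member, 22.2 kcal/mol, and that for the trifluoroacetyl member, 22.5 kcal/mol, are about the same. Finally, the barrier in electronic energy above the reactant at its lowest located minimum at B3LYP-D3(BJ)/def2-SVP in the gas phase for the 3,5-difluorophenyl member, 35.4 kcal/mol, and that for the trifluoroacetyl member, 36.0 kcal/mol, are about the same.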